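`COc1ccccc1[N:9]=[C:3]=[N:2]C.[O:10]=[CH:1][OH:8]`

When only the group on N9 is exchanged, what else changes from member to member along with the barrier?

The 2-methoxyphenyl member shows the reaction that all four share: `COc1ccccc1[N:9]=[C:3]=[N:2]C.[O:10]=[CH:1][OH:8]>>COc1ccccc1[NH:9]/[C:3](=[N:2]/C)[O:10][CH:1]=[O:8]`. The reactant `COc1ccccc1[N:9]=[C:3]=[N:2]C` holds C3 between two nitrogens, each joined to it by a double bond; N2 carries a methyl group and N9 a benzene ring. The second reactant, `[O:10]=[CH:1][OH:8]`, has a carbonyl oxygen, O10, and a hydroxyl group, O8 with H8, on the same carbon, C1. Three bonds are drawn to form or break in the one step: C3-O10 forms, N9-H8 forms, and O8-H8 breaks. As the drawings show, N9-C3 drops to a single bond, O10-C1 drops to a single bond, and C1-O8 rises to a double bond. The product `COc1ccccc1[NH:9]/[C:3](=[N:2]/C)[O:10][CH:1]=[O:8]` has O10 on C3 and the former H8 on N9, and C1 keeps its hydrogen.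

What differs lies outside this set of atoms, on the ring attached to N9. In `C[N:2]=[C:3]=[N:9]c1ccccc1OC` a methoxy group stands on the ring carbon next to the one bonded to N9. In the other three reactants the group stands on the ring carbon opposite that one: a trifluoromethyl group in `C[N:2]=[C:3]=[N:9]c1ccc(C(F)(F)F)cc1`, a fluorine atom in `C[N:2]=[C:3]=[N:9]c1ccc(F)cc1` and a nitro group in `C[N:2]=[C:3]=[N:9]c1ccc([N+](=O)[O-])cc1`. As drawn, the series falls into one member with its group beside the point of attachment and three with the group across the ring. The atoms that take up or give up a bond stay the same in all four: H8 goes to N9 and O10 goes to C3.

Three questions stay open. How high is the climb to the transition state in each member? Does the place of the group, or its identity, show up in the energy of the whole reaction? And how far has each of the three bonds come at the transition state?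

For the energies, one convention applies: unless something else is named, an energy here is an electronic energy at ωB97M-V/def2-TZVP on geometries from B3LYP-D3(BJ)/def2-SVP in the gas phase and a barrier is counted from the complex of the two partners. The four barriers come next. In rising order of the barrier in electronic energy above the complex of the two partners at ωB97M-V/def2-TZVP//B3LYP-D3(BJ)/def2-SVP in the gas phase: the 4-fluorophenyl member, 17.2 kcal/mol, and the 4-(trifluoromethyl)phenyl member, 17.3 kcal/mol, and the 4-nitrophenyl member, 17.3 kcal/mol, and the 2-methoxyphenyl member, 17.9 kcal/mol, about the same. The series spans a range of 0.7 kcal/mol between the lowest and the highest value of the barrier in electronic energy above the complex of the two partners at ωB97M-V/def2-TZVP//B3LYP-D3(BJ)/def2-SVP in the gas phase in the series.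

Does the energy of the whole step change from member to member as well? The calculation assigns a reaction energy for the 2-methoxyphenyl member of -5.8 kcal/mol in electronic energy between the minima at the two ends of the path at ωB97M-V/def2-TZVP//B3LYP-D3(BJ)/def2-SVP in the gas phase. Beside it stands a reaction energy for the 4-(trifluoromethyl)phenyl member of -5.5 kcal/mol in electronic energy between the minima at the two ends of the path at ωB97M-V/def2-TZVP//B3LYP-D3(BJ)/def2-SVP in the gas phase. Next comes a reaction energy for the 4-fluorophenyl member of -4.8 kcal/mol in electronic energy between the minima at the two ends of the path at ωB97M-V/def2-TZVP//B3LYP-D3(BJ)/def2-SVP in the gas phase. The set is completed by a reaction energy for the 4-nitrophenyl member of -6.1 kcal/mol in electronic energy between the minima at the two ends of the path at ωB97M-V/def2-TZVP//B3LYP-D3(BJ)/def2-SVP in the gas phase.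

Attention now moves to the transition state itself, and to the progress of each bond there. For that, the bond orders are of Wiberg's kind, in the IAO basis, at B3LYP-D3(BJ)/def2-SVP. Where along the path does the transition state lie? The transition state is central in all four members. On average the three forming and breaking bonds stand at 48% of their change in bond order at the transition state of the 4-fluorophenyl member, and on average the three forming and breaking bonds stand at 47% of their change in bond order at the transition state of the 2-methoxyphenyl member. Likewise, on average the three forming and breaking bonds stand at 46% of their change in bond order at the transition state of the 4-(trifluoromethyl)phenyl member, and on average the three forming and breaking bonds stand at 45% of their change in bond order at the transition state of the 4-nitrophenyl member.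

Which of the three bonds has come furthest in a given member? Take the 2-methoxyphenyl member, with its group beside the point of attachment. There, N9-H8 stands at 57% of its change in bond order at the transition state of the 2-methoxyphenyl member, while O8-H8 stands at 56% of its change in bond order. For the new carbon-oxygen bond, C3-O10 stands at 27% of its change in bond order. At the transition state of the 2-methoxyphenyl member, C3-O10 is less advanced than N9-H8, and at the transition state of the 2-methoxyphenyl member, N9-H8 and O8-H8 are about equally far along.

In the three members with the group across the ring, the carbon-oxygen bond is again the one to ask about: C3-O10 stands at 26% of its change in bond order at the transition state of the 4-fluorophenyl member; C3-O10 stands at 27% of its change in bond order at the transition state of the 4-(trifluoromethyl)phenyl member; and C3-O10 stands at 29% of its change in bond order at the transition state of the 4-nitrophenyl member. The transfer of H8 in these three is the remaining matter: at the transition state of the 4-(trifluoromethyl)phenyl member, O8-H8 and N9-H8 are about equally far along; at the transition state of the 4-fluorophenyl member, O8-H8 and N9-H8 are about equally far along; and at the transition state of the 4-nitrophenyl member, O8-H8 and N9-H8 are about equally far along.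

What distance separates C3 from O10 at this point of the path? The optimised structures show C3-O10 measuring 2.08 Å at the transition state of the 2-methoxyphenyl member and C3-O10 measuring 2.07 Å at the transition state of the 4-(trifluoromethyl)phenyl member. Beside these stand C3-O10 measuring 2.09 Å at the transition state of the 4-fluorophenyl member and C3-O10 measuring 2.04 Å at the transition state of the 4-nitrophenyl member.

How evenly do the three bonds change in each member? The computed values are a synchronicity of 0.79 at the transition state of the 2-methoxyphenyl member and a synchronicity of 0.79 at the transition state of the 4-(trifluoromethyl)phenyl member. The remaining two members carry a synchronicity of 0.77 at the transition state of the 4-fluorophenyl member and a synchronicity of 0.82 at the transition state of the 4-nitrophenyl member.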